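As drawn, one carbon-carbon double bond carries an ethyl ketone at one end and an acetylated enol oxygen at the other: `CC[C:6](=[O:8])/[C:1](COC)=[C:9](/C)[O:2][C:3](C)=O>>CC/[C:6]([O:8][C:3](C)=O)=[C:1](\COC)[C:9](C)=[O:2]`. As drawn, from left to right, this step is a 1,5-shift of an acyl group between the two oxygens of an enol ester of a 1,3-dicarbonyl compound. In the reactant, C1 bears a methoxymethyl group, is joined by a single bond to the ketone carbon C6, and is joined by a double bond to C9. C6 carries an ethyl group and the doubly bonded oxygen O8. C9 carries a methyl group and the oxygen O2, and O2 is joined by a single bond to C3, the carbonyl carbon of the acetyl group, which holds its own methyl group and carbonyl oxygen. The double bond is drawn with C6 and O2 on the same side of it. The atoms O2, C9, C1, C6 and O8 make one unbroken chain, with the acetyl group at the O2 end and a carbonyl oxygen at the O8 end. The acetyl group keeps its carbonyl and its methyl group through the step, and the methoxymethyl, ethyl and methyl substituents stay on the carbons that hold them. O8-C3 forms and O2-C3 breaks, so the acetyl group passes from one oxygen to the other. Along the chain, C6-C1 rises to a double bond, C9-O2 rises to a double bond, O8-C6 drops to a single bond and C1-C9 drops to a single bond. The product is therefore again an enol ester: O8 now bears the acetyl group, C6 bears the ethyl group and O8 on its new double bond to C1, and C9 is now the carbonyl carbon of a methyl ketone, with O2 as its oxygen. B3LYP-D3(BJ)/def2-SVP, gas phase, for energies, geometries and harmonic frequencies alike; in this class one molecule passes through the saddle point, and both barriers count from the reactant at its lowest located minimum. Added here is the change in zero-point energy, the energy that a molecule's vibrations keep even at absolute zero. 13.5 kcal/mol in electronic energy, 13.1 kcal/mol with zero-point energy: a correction of -0.4 kcal/mol. 213 reactions counted for the class: a median correction of -0.5 kcal/mol, four in five between -0.9 kcal/mol and -0.3 kcal/mol. A margin of 0.4 kcal/mol around the electronic barrier less 0.5 kcal/mol took in at least four in five of these reactions: keep it for a further reaction. Here: 13.0 kcal/mol with the median correction, 13.1 kcal/mol by the calculation: 0.1 kcal/mol apart, inside the margin.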